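`COC(=O)c1ccc([C:4]#[N+:1][CH-:8]/[CH:9]=[CH:2]/C)cc1`

Which bonds between C4, N1, C8, C9 and C2 have to be made and broken in `COC(=O)c1ccc([C:4]#[N+:1][CH-:8]/[CH:9]=[CH:2]/C)cc1>>COC(=O)c1ccc([C:4]2=[N:1][CH:8]=[CH:9][C@H:2]2C)cc1`? As drawn, from left to right, this step is a 1,5-electrocyclisation of a C-vinyl nitrile ylide.

What is the reactant? It is a neutral molecule drawn with two formal charges. C4 is joined by a triple bond to N1, which carries the positive charge. N1 is bonded to C8, which bears one hydrogen and the negative charge. From C8 the chain runs on to C9, and a trans double bond joins C9 to C2.

What sits at the two ends of this chain? C4 bears a benzene ring, and the para position of that ring holds the methyl ester group. C2 bears one hydrogen and a methyl group. C9 also bears one hydrogen.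

Which bond is new? C4-C2 forms, between the two ends of the chain, and it is the one bond that the drawing adds. No bond breaks outright.

What becomes of the multiple bonds? C9-C2 drops to a single bond and C8-C9 rises to a double bond. C4-N1, a triple bond in the reactant, is a double bond in the product.

What is new in the product? It holds a five-membered ring with no formal charge on any atom, and C2, now bonded to four different groups, is a stereocentre.

B3LYP-D3(BJ)/def2-SVP, gas phase, for energies, geometries and harmonic frequencies alike; in this class one molecule passes through the saddle point, and both barriers count from the reactant at its lowest located minimum. Zero-point energy is what a molecule's vibrations keep at absolute zero; a barrier takes in its change from starting point to saddle point. For this step the calculation gives 11.9 kcal/mol in electronic energy and 11.8 kcal/mol with zero-point energy: its correction is -0.1 kcal/mol. Counted over 145 of the class's steps, the correction has a median of -0.4 kcal/mol; the middle four fifths reach from -0.6 kcal/mol to -0.2 kcal/mol; the step told here lies over that range. With 0.4 kcal/mol taken off, the electronic barrier met the barrier with zero-point energy within 0.2 kcal/mol in at least four of five counted steps; the same serves for a further step of the class. The rule's answer for this step is 11.5 kcal/mol, the calculated barrier 11.8 kcal/mol; they part by 0.3 kcal/mol: outside the margin.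

How often such an estimate holds was counted on some computed cases of the class; for further cases it may hold less often.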